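One look at the structures: `C=[C:6](C)[CH:4]=O.N/[CH:8]=[CH:2]\O>>C=[C:6](C)[C@@H:8](N)[C@@H:2](O)[CH:4]=O`. The forecaster thought that a formyl carbon would migrate from one molecule to the other while the two molecules join. I fix the names now. Partner A is `C=[C:6](C)[CH:4]=O`, which bears C4 and C6, and partner B is `N/[CH:8]=[CH:2]\O`, which bears C2 and C8. Next I read the changes off the drawing. C6-C8 forms. C4-C2 forms. C6-C4 breaks. C2-C8 drops to a single bond.

The forecaster pictured a four-membered array of C6, C8, C2 and C4. It reasoned that this array would be electronically disfavoured. It argued that breaking the bond to the formyl carbon inside such an array should be costly. The forecaster thought the amino group on C8 and the hydroxyl group on C2 would give some polar help. It judged that this help should fall short of paying for the array. It expected a transition state in the middle of the path, with one bond partly broken and another partly formed. It expected C6-C4 to be stretched clearly beyond a normal single bond. The forming C6-C8 should be somewhat longer still at that point.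

Now I turn to the calculation, one question at a time. Energies are given in electronic energy at M06-2X/def2-TZVP//B3LYP-D3(BJ)/def2-SVP in the gas phase, unless something else is named, and a barrier is counted from the separated molecules. How high is the saddle point? The barrier in electronic energy above the separated molecules in the gas phase, always with the saddle point and the minima on both sides as optimised at B3LYP-D3(BJ)/def2-SVP, comes to 47.6 kcal/mol at B3LYP-D3(BJ)/def2-SVP, 50.9 kcal/mol at ωB97M-V/def2-TZVP and 50.8 kcal/mol at M06-2X/def2-TZVP. The blind forecast of 50.0 kcal/mol for the barrier in electronic energy above the separated molecules at M06-2X/def2-TZVP//B3LYP-D3(BJ)/def2-SVP in the gas phase lies 0.8 kcal/mol under the calculated value and counts as a hit.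

Where does that energy go? I split the saddle point into its two partners and look at each one. The electronic distortion energy of partner A at B3LYP-D3(BJ)/def2-SVP in the gas phase, 56.2 kcal/mol, is larger than that of partner B, 25.9 kcal/mol. Against that I set an electronic interaction energy of -34.6 kcal/mol between the two distorted partners at the transition state at B3LYP-D3(BJ)/def2-SVP in the gas phase. Next I want the frontier orbitals of the separated partners. The gap from the HOMO of partner B to the LUMO of partner A at B3LYP-D3(BJ)/def2-SVP, 3.1 eV, is smaller than the gap from the HOMO of partner A to the LUMO of partner B at B3LYP-D3(BJ)/def2-SVP, 8.3 eV.

Now the geometry, one bond at a time. I start with the new bond to C8. The optimised structures have C6-C8 at 1.53 Å at the product end of the path and C6-C8 at 2.20 Å at the transition state. The forecast of 2.25 Å for C6-C8 is 0.05 Å longer than the calculated value and counts as a hit.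

Now the bond that breaks. I read C6-C4 at 1.48 Å at the reactant end of the path and C6-C4 at 1.82 Å at the transition state. On this breaking bond, the forecast of 2.10 Å for C6-C4 is 0.28 Å longer than the calculated value.

One length remains, the new bond to the formyl carbon. The calculation has C4-C2 at 1.52 Å at the product end of the path and C4-C2 at 1.56 Å at the transition state.

Lengths are settled, so I move on to how far each bond has come. The bond orders are of Wiberg's kind, in the IAO basis and the charges are IAO charges, at B3LYP-D3(BJ)/def2-SVP. The saddle point has a C6-C8 bond order of 0.28 at the transition state, a C4-C2 bond order of 0.87 and a C6-C4 bond order of 0.58. C6-C8 has made 29% of its change in bond order. C4-C2 has made 91% of its change in bond order. C6-C4 has made 45% of its change in bond order. C4-C2 is further along than C6-C8 at the transition state. Along the path C6-C4 lags behind C4-C2.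

What moves as the system crosses the saddle point? The crossing has a single imaginary frequency of 601i cm-1. Of the stretching of the three forming and breaking bonds in the imaginary mode, C6-C4 makes up 57%. The path has a single stage.

One figure is left for the whole transition state. The three forming and breaking bonds have made 55% of their change in bond order on average at the transition state. The blind forecast that the transition state would be central holds: this is a central transition state.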